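Two molecules, `C[C:5]#[N+:2][O-:7]` and `CCO[C:9]#[CH:6]`, stand at the start of both paths discussed here, and the paths part over which atom meets which. C5 carries a methyl group and is triply bonded to N2, which holds a positive formal charge; N2 is joined to O7, which holds a negative one. C6 and C9 are joined by a triple bond: C6 carries a hydrogen atom, and C9 carries the ethoxy group through its oxygen. C5 and O7 each have to bond to one carbon of that triple bond, and there are two ways of pairing them.

On the substituted carbon at oxygen path, C9 with its ethoxy group meets O7, and C6 meets C5: C5-C6 and O7-C9 form, as drawn in `C[C:5]#[N+:2][O-:7].CCO[C:9]#[CH:6]>>CCO[c:9]1[o:7][n:2][c:5](C)[cH:6]1`. On the substituted carbon at carbon path the partners are exchanged: C5-C9 and O7-C6 form, as drawn in `C[C:5]#[N+:2][O-:7].CCO[C:9]#[CH:6]>>CCO[c:9]1[c:5](C)[n:2][o:7][cH:6]1`. Each path makes two new bonds and closes a ring of five atoms. The methyl group stays on C5 and the ethoxy group stays on C9 on both paths. The two products differ in the sequence around the ring. In `CCO[c:9]1[cH:6][c:5](C)[n:2][o:7]1` it runs O7, N2, C5, C6, C9 and back to O7, with the ethoxy group on the carbon next to the ring oxygen. In `CCO[c:9]1[cH:6][o:7][n:2][c:5]1C` it runs O7, N2, C5, C9, C6 and back to O7, with the ethoxy group on the carbon next to C5.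

Three questions are open. How high is the barrier on each path? In what do the two transition states resemble each other, and in what do they differ? Does any of those differences go along with the barrier?

At the transition state of each path the reacting atoms form a ring of five atoms. For the discussion of these structures, by bond order is meant the Wiberg bond order in the IAO basis, by charge the IAO charge, at B3LYP-D3(BJ)/def2-SVP. In the calculation, the transition state is early in both paths.

The heights of the two paths come next, and unless something else is named, barriers are counted from the separated molecules and given in electronic energy, in the gas phase, at ωB97M-V/def2-TZVP//B3LYP-D3(BJ)/def2-SVP. Set side by side, from the substituted carbon at oxygen path to the substituted carbon at carbon path the barrier in electronic energy above the separated molecules at ωB97M-V/def2-TZVP//B3LYP-D3(BJ)/def2-SVP in the gas phase goes up by 2.4 kcal/mol, from 13.5 kcal/mol to 15.9 kcal/mol. On these barriers, the substituted carbon at oxygen path is favoured over the substituted carbon at carbon path, of the paths computed. A second pair of computed barriers stands beside the first: the barrier in electronic energy above the separated molecules at B3LYP-D3(BJ)/def2-SVP in the gas phase on the substituted carbon at oxygen path, 8.3 kcal/mol, is lower than that on the substituted carbon at carbon path, 11.5 kcal/mol. The products have energies of their own as well: the reaction energy in electronic energy between the separate, relaxed molecules of the two sides at ωB97M-V/def2-TZVP//B3LYP-D3(BJ)/def2-SVP in the gas phase on the substituted carbon at oxygen path, -93.9 kcal/mol, is lower than that on the substituted carbon at carbon path, -87.0 kcal/mol.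

The comparison of the two transition states begins with what they share: the two paths are about the same in the mean share of their change in bond order that the two forming bonds have made and the charge on C5, all at the transition state. The differences lie elsewhere. How evenly are the two new bonds formed on each path? Across the pair, the synchronicity at the transition state of the substituted carbon at oxygen path, 0.68, is smaller than that at the transition state of the substituted carbon at carbon path, 0.90. For the second of the two paths the bonds can be named: C5-C9 and O7-C6 are about equally far along at the transition state of the substituted carbon at carbon path.

The charges are the remaining contrast, beginning with the two carbons of the triple bond. The optimised structure on the path that joins C9 to O7 has 0.19 e on C9 at the transition state of the substituted carbon at oxygen path, with -0.34 e on C6. The structure on the path that joins C9 to C5 has 0.11 e on C9 at the transition state of the substituted carbon at carbon path, with -0.29 e on C6. O7 is the atom that receives a different carbon on each path, and there the charge on O7 at the transition state of the substituted carbon at oxygen path, -0.40 e, is more negative than that at the transition state of the substituted carbon at carbon path, -0.31 e.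

Does the barrier go along with the charge on O7 at the transition state?

In this pair the lower barrier in electronic energy above the separated molecules at ωB97M-V/def2-TZVP//B3LYP-D3(BJ)/def2-SVP in the gas phase goes with the more negative charge on O7 at the transition state.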